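What has to happen to the bonds in `[BH3-:3][NH3+:8].CC/[CH:5]=[N:6]/C>>[BH2:3][NH2:8].CC[CH2:5][NH:6]C`? The bonds to be made are H8-N6 and H3-C5, and the bonds to be broken are H8-N8 and B3-H3. The step drawn here, read from left to right, is a transfer of two hydrogens from an amine borane to an imine. On the left stands the amine borane, in which B3 is bonded to N8; B3 carries three hydrogens, H3 among them, and a formal negative charge, while N8 carries three hydrogens, H8 among them, and a formal positive charge. Beside it stands the imine, with C5 double-bonded to N6; C5 also bears one hydrogen and an ethyl group, and N6 bears a methyl group. On the right, the boron-nitrogen product has two hydrogens on B3 and two on N8, and both atoms are drawn uncharged. The other product is an amine: C5-N6 drops to a single bond, C5 bears two hydrogens, one of them the former H3, and its ethyl group, and N6 bears the former H8 and its methyl group. Each reaction energy is taken between the separate, relaxed molecules of the two sides; the two levels differ in how the energy is computed, not in the structures: the geometries are those of B3LYP-D3(BJ)/def2-SVP; electronic energies in the gas phase are used throughout. The reaction energy of this step is -27.7 kcal/mol at M06-2X/def2-TZVP, -26.6 kcal/mol at ωB97M-V/def2-TZVP: a shift of +1.1 kcal/mol. Over 127 counted steps of this class, shifts run from +0.8 kcal/mol to +1.6 kcal/mol in eight cases of ten, with a median of +1.2 kcal/mol; this step is among those counted and lies inside that span. For a further step of this class, the reaction energy at ωB97M-V/def2-TZVP is estimated as the one at M06-2X/def2-TZVP plus 1.2 kcal/mol, usually to within 0.4 kcal/mol, as far as that span reaches from the median; the margin tells how well the one level can stand in for the other in this class, not how accurate either is. On this step: -27.7 kcal/mol plus 1.2 kcal/mol gives -26.5 kcal/mol; the value computed at ωB97M-V/def2-TZVP is -26.6 kcal/mol, a gap of 0.1 kcal/mol, inside the margin.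

How often such an estimate holds was counted on some computed cases of the class; for further cases it may hold less often.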